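Reading the drawings: in `C[C:8](C)=[S+:6][O-:2]` C8 carries two methyl groups, in `[CH2:8]=[S+:6][O-:2]` it carries two hydrogens, and nothing else differs. The other partner in both reactions is the alkyne `N#C[C:3]#[C:4]C#N`, with one cyano group on C3 and one on C4. Two bonds form, C8-C3 and O2-C4, closing a five-membered ring of C8, S6, O2, C4 and C3. The varied group therefore stands on an atom that gains a bond. The products are `CC1(C)SOC(C#N)=C1C#N` for the methyl member and `N#CC1=C(C#N)OSC1` for the hydrogen member.

What would one expect from the structures alone? The forecaster reasoned that the two cyano groups should make the alkyne strongly electron poor. It argued that anything raising the filled frontier orbital of the sulfur partner should lower the barrier. Methyl groups on C8 were thought to push electron density into the carbon-sulfur pi system and to make C8 a better nucleophilic end toward C3. Against that, the forecaster expected a penalty for bringing the methyl groups near the cyano group on C3. The forecaster concluded that the methyl member should have the lower barrier and that the electronic gain should outweigh the penalty by a definite margin.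

Barriers are counted from the separated molecules; unless something else is named they are given in electronic energy, in the gas phase, at ωB97M-V/def2-TZVP//B3LYP-D3(BJ)/def2-SVP. The blind forecast that the methyl member would have the lower barrier holds: the barrier in electronic energy above the separated molecules at ωB97M-V/def2-TZVP//B3LYP-D3(BJ)/def2-SVP in the gas phase for the hydrogen member, 18.9 kcal/mol, is higher than that for the methyl member, 16.3 kcal/mol. On the size of the gap, the blind forecast of 2.0 kcal/mol for the gap by which the methyl member would lie below the other, both barriers taken in electronic energy above the separated molecules at ωB97M-V/def2-TZVP//B3LYP-D3(BJ)/def2-SVP in the gas phase, came out 0.6 kcal/mol too small, which counts as a hit. Going from the hydrogen member to the methyl member, the barrier in electronic energy above the separated molecules at ωB97M-V/def2-TZVP//B3LYP-D3(BJ)/def2-SVP in the gas phase of the methyl member lies 2.6 kcal/mol below that of the hydrogen member.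

Now the transition states. The bond orders are of Wiberg's kind, in the IAO basis and the charges are IAO charges, at B3LYP-D3(BJ)/def2-SVP. The transition state is early in both members. The group sits on C8. The bond to ask about next is C8-C3. The share of its change in bond order that C8-C3 has made at the transition state of the methyl member, 21%, is smaller than that at the transition state of the hydrogen member, 33%. Then O2-C4: the share of its change in bond order that O2-C4 has made at the transition state of the methyl member, 42%, is larger than that at the transition state of the hydrogen member, 27%.

At the end of the step, the reaction energy in electronic energy between the separate, relaxed molecules of the two sides at ωB97M-V/def2-TZVP//B3LYP-D3(BJ)/def2-SVP in the gas phase for the methyl member, -51.2 kcal/mol, is higher than that for the hydrogen member, -53.7 kcal/mol. For comparison, the barrier in electronic energy above the separated molecules at B3LYP-D3(BJ)/def2-SVP in the gas phase for the hydrogen member, 10.3 kcal/mol, is higher than that for the methyl member, 7.1 kcal/mol.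

Back to the transition states, this time atom by atom, starting with the carbon that carries the group. The charge on C8 at the transition state of the methyl member, -0.05 e, is more positive than that at the transition state of the hydrogen member, -0.43 e. At the other end of the sulfur partner, the charge on O2 at the transition state of the methyl member, -0.61 e, is more positive than that at the transition state of the hydrogen member, -0.65 e. On the alkyne side, the charge on C3 at the transition state of the methyl member, -0.14 e, is more negative than that at the transition state of the hydrogen member, -0.07 e. Does the charge on C3 at the transition state go along with the barrier?

In this pair the lower barrier in electronic energy above the separated molecules at ωB97M-V/def2-TZVP//B3LYP-D3(BJ)/def2-SVP in the gas phase goes with the more negative charge on C3 at the transition state.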